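Which bonds have to be made and broken in `[H]/[C-:6]=[NH+:9]/C#N.O[CH2:7]O>>N#C[NH:9][CH2:6][CH:7](O)O`, and what should I allow for in its barrier when the kind of calculation changes?

Two bonds have to be made, C6-H7 and C7-C6, and one has to be broken, C7-H7, while C6-N9 drops to a single bond. A class means here the same pattern of bonds that form, break or change their order, between the same elements; its members are steps of two public data sets, computed anew.

Let us go through the two molecules patiently, starting with where each labelled atom stands. The left-hand molecule is a short open chain. C6 carries one hydrogen and a formal negative charge, and it is joined to N9 by a double bond. That hydrogen and N9 are the only atoms attached to C6 as drawn. N9 carries a formal positive charge, one hydrogen and the cyano group, so the molecule as a whole is neutral.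

The right-hand molecule is methanediol. Its one carbon, C7, bears two hydroxyl groups and two hydrogens, and H7 is one of those two hydrogens. This molecule carries no formal charges.

Now put the two together. H7 leaves C7 and ends up on C6, and C7 becomes bonded to C6 in the same step, so both new bonds end at C6. The hydroxyl groups and the cyano group keep their places on C7 and N9. At the saddle point three of the reacting atoms, C6, C7 and H7, form a ring, and C6-N9 lies outside it.

The two reactants give one product, and what is new in it are the C7-C6 and C6-H7 bonds. C6 now bears two hydrogens, C7 and N9; C7 bears one hydrogen, the two hydroxyl groups and C6; N9 bears one hydrogen, the cyano group and C6, and the formal charges are gone.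

Gas phase, electronic energies, barriers from the separated molecules; the geometries come from B3LYP-D3(BJ)/def2-SVP. At B3LYP/def2-SVP this step's barrier is 8.4 kcal/mol, at B3LYP-D3(BJ)/def2-SVP 3.9 kcal/mol: a move by -4.5 kcal/mol. Eight of ten of the 48 steps of its class computed alike show a move between -6.2 kcal/mol and -3.6 kcal/mol, with a median of -4.5 kcal/mol: this step lies inside that span. In eight of ten or more of these steps the class's median, added to the barrier at B3LYP/def2-SVP, gave the barrier at B3LYP-D3(BJ)/def2-SVP to within 1.7 kcal/mol: on a next step of the class computed alike allow for that much. On this step itself 8.4 kcal/mol with the median added gives 3.9 kcal/mol, 0.0 kcal/mol from the 3.9 kcal/mol at B3LYP-D3(BJ)/def2-SVP: within that allowance; with nothing added the two barriers lie 4.5 kcal/mol apart; this step is one of the 48 steps counted. This step's barrier is better taken from ωB97M-V/def2-TZVP, which on the same geometries gives 15.5 kcal/mol.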